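The forecaster had before it the drawn structures of the two reacting molecules and of the product, the bonds that change, and the level and medium of the calculation. It had no energy, no length and no bond order. The case itself is quickly described: partner A is `[O-:6][N+:1]#[C:3]c1cccc(C(F)(F)F)c1`, which bears N1, C3 and O6, and partner B is `COC(=O)[C:4]#[C:5]C(F)(F)F`, which bears C4 and C5. In the product, `COC(=O)[c:4]1[c:3](-c2cccc(C(F)(F)F)c2)[n:1][o:6][c:5]1C(F)(F)F`, C3-C4 and O6-C5 are new bonds, and the five atoms C3, N1, O6, C5 and C4 make up a ring. C4 carries the methyl ester group and C5 a trifluoromethyl group. The aryl ring on C3 bears a second trifluoromethyl group in the meta position.

From the two groups on the alkyne, the forecaster reasoned that both alkyne carbons would be poor in electrons and that the empty orbital of this molecule would lie low. It thought that the trifluoromethyl group on the aryl ring would blunt the match with the three-atom unit somewhat. The forecaster assumed that bringing two molecules together would carry an entropic penalty in the free energy, and it expected a barrier in the middle of the range for additions of this kind. On the geometry, the forecaster argued that C3 would be the softer end and mistook it for the more nucleophilic one, which in a nitrile oxide is the oxygen; it also argued, mistakenly, that C4 would be made electrophilic by its ester group, which has that effect chiefly on the far carbon, C5. The C3-C4 contact was therefore expected to be the shorter of the two. The O6-C5 contact should be the longer one, in the forecaster's view, since it thought bonding to oxygen would be less developed and that C5 would be shielded by its substituent. The forecaster pictured both contacts as stretched and both molecules as already bent, and it concluded that the transition state should lie midway along the reaction.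

The geometry of the saddle point comes first, where the reacting atoms form a ring of five. The optimised structure has C3-C4 at 2.27 Å at the transition state. The forecast of 2.15 Å for C3-C4 is 0.12 Å shorter than the calculated value and counts as a hit. The other closing contact appears with O6-C5 at 2.14 Å. On that distance, the forecast of 2.35 Å for O6-C5 is 0.21 Å longer than the calculated value. The guess that C3-C4 would be the shorter contact and O6-C5 the longer does not hold. For scale, the end of the path shows C3-C4 at 1.45 Å at the product end of the path and O6-C5 at 1.33 Å.

Energies need a convention: what follows is free energy (harmonic, 1 atm) at ωB97M-V/def2-TZVP on geometries from B3LYP-D3(BJ)/def2-SVP in the gas phase wherever nothing else is named, with each barrier counted from the separated molecules. A decomposition of the electronic barrier is available, in which the 17.6 kcal/mol of electronic energy to distort partner A, the 7.0 kcal/mol of electronic energy to distort partner B and the electronic interaction energy of -21.3 kcal/mol between them add up to the barrier of 3.3 kcal/mol in electronic energy above the separated molecules at B3LYP-D3(BJ)/def2-SVP in the gas phase. The frontier orbitals of the isolated molecules are also at hand, and the gap from the HOMO of partner A to the LUMO of partner B at B3LYP-D3(BJ)/def2-SVP, 4.8 eV, is smaller than the gap from the HOMO of partner B to the LUMO of partner A at B3LYP-D3(BJ)/def2-SVP, 6.4 eV. For the free energy of activation, the calculation gives a 22.8 kcal/mol barrier in free energy (harmonic, 1 atm) above the separated molecules at ωB97M-V/def2-TZVP//B3LYP-D3(BJ)/def2-SVP in the gas phase. Against this value, the blind forecast of 24.0 kcal/mol for the barrier in free energy (harmonic, 1 atm) above the separated molecules at ωB97M-V/def2-TZVP//B3LYP-D3(BJ)/def2-SVP in the gas phase lies 1.2 kcal/mol over the calculated value and counts as a hit.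

What remains is how far bonding has come at the saddle point. Here by bond order is meant the Wiberg bond order in the IAO basis, by charge the IAO charge, at B3LYP-D3(BJ)/def2-SVP. For the carbon-carbon contact, C3-C4 has made 19% of its change in bond order at the transition state, and for the oxygen-carbon contact, O6-C5 has made 21% of its change in bond order. In the analysis of the whole set of changing bonds, the structure has a synchronicity of 0.94 at the transition state. The shift of electrons between the molecules is given as well: partner A has given up 0.10 e of charge at the transition state. As to the place of the saddle point along the reaction, the blind forecast that the transition state would be central does not hold: the transition state is early.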